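`CO[C:4]1=[CH:6][C:9](=O)[C@H:3]1C>>CO/[C:4]([CH:6]=[C:9]=O)=[CH:3]\C`

`C[C@H:3]1[C:9](=O)[CH:6]=[C:4]1Cl>>C/[CH:3]=[C:4](\Cl)[CH:6]=[C:9]=O`

The two reactions shown share their class: either one, taken from left to right as drawn, is an electrocyclic ring opening of a cyclobutenone to a vinylketene.

The methoxy member and the chloro member both have on the left-hand side a four-membered ring of C3, C9, C6 and C4, with a carbonyl group at C9, a methyl group on C3 and a double bond between C4 and C6. Each right-hand side is an open chain, with the methyl group on C3 at one end and the oxygen on C9 at the other. In both reactions C9-C3 breaks, and the ring is gone. C4-C3 rises to a double bond, C9-C6 rises to a double bond, and C6-C4 drops to a single bond. The one group changed stands on C4: a methoxy group in the methoxy member, a chlorine atom in the chloro member. On each side of both reactions it sits on C4, itself one of the atoms whose bonds change.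

Lower means further towards the negative; at 1.0 kcal/mol or less apart, two reaction energies are too close to call; the same structures, those optimised in the gas phase, are used in both media; right-hand side less left-hand side, taken between the reactant and the product, each at its lowest located minimum: that is either member's reaction energy; only the medium changes; the reaction energies stay electronic and at B3LYP-D3(BJ)/def2-SVP.

In the gas phase the methoxy member shows a reaction energy of 5.1 kcal/mol, the chloro member one of -4.3 kcal/mol; the two differ by 9.4 kcal/mol, with the chloro member the lower.

Taken in a conductor-like polarizable continuum model of toluene, the reaction energy is 6.8 kcal/mol in the methoxy member's case and -3.5 kcal/mol in the chloro member's; the two differ by 10.3 kcal/mol, with the chloro member the lower.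

The chloro member's reaction energy less the methoxy member's equals the energy of an exchange on paper, in which the chloro member's reaction runs forwards and the methoxy member's backwards.

Between the gas phase and the conductor-like model of toluene the shifts in reaction energy are +1.7 kcal/mol for the methoxy member, +0.8 kcal/mol for the chloro member: the difference goes from -9.4 kcal/mol to -10.3 kcal/mol, a change of 0.9 kcal/mol.

The count for this class covers 275 pairs built from 256 reactions: by size, reaction energies shift by 1.0 kcal/mol in the median and differences change by 0.3 kcal/mol; eight in ten differences change by no more than 0.5 kcal/mol; a lower member is named in the gas phase in 198 pairs; in the conductor-like model of toluene that member stays lower in 188, gives way in none, and the call is too close in 10; this pair was itself counted.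

Given a further pair from this class, take the difference in the conductor-like model of toluene to be its value in the gas phase: within 0.5 kcal/mol of that value eight times out of ten; in 188 of the 198 ranked pairs the lower member stays the same; one reaction energy alone shifts by 1.0 kcal/mol in the median, at least double the 0.3 kcal/mol of a difference; the 0.5 kcal/mol reflects how the differences scatter, not how accurate the continuum model is.

The rule, applied to this pair, misses by 0.9 kcal/mol, outside the 0.5 kcal/mol allowed; the chloro member stays the lower member, in the gas phase and in the conductor-like model of toluene.

How often such an estimate holds was counted on some computed cases of the class; for further cases it may hold less often.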